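`C[Si](C)(C)[C@@H:5]1[C:2](=O)[CH:7]=[C:3]1c1ccncc1`

The reactant is a four-membered ring. A trimethylsilyl group sits on C5, which also bears one hydrogen. A pyridyl ring sits on C3. C2 carries the carbonyl oxygen, and C7 bears one hydrogen and is joined to C3 by the double bond of the ring.

The step as drawn is `C[Si](C)(C)[C@@H:5]1[C:2](=O)[CH:7]=[C:3]1c1ccncc1>>C[Si](C)(C)/[CH:5]=[C:3](/c1ccncc1)[CH:7]=[C:2]=O`. The step drawn here, read from left to right, is an electrocyclic ring opening of a cyclobutenone to a vinylketene.

What changes in the bonds? Read from the drawing, C2-C5 breaks. C3-C5 rises to a double bond, C2-C7 rises to a double bond, and C7-C3 drops to a single bond.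

What would one predict from these structures alone? The forecaster reasoned that opening the four-membered ring should pay for much of the ketene. It thought a cumulated ketene intrinsically less stable than a normal carbonyl. The forecaster expected conjugation of the pyridyl ring to help the open form. It concluded that the opening should end uphill overall. The forecaster reasoned that the trimethylsilyl group should trim the barrier by rotating outward, but it mistook the direction: in the step as drawn the group rotates inward, ending cis to the ketene.

How high is the saddle point? Energies are given in electronic energy at ωB97M-V/def2-TZVP//B3LYP-D3(BJ)/def2-SVP in the gas phase, unless something else is named, and a barrier is counted from the reactant at its lowest located minimum. For this opening the calculation gives a barrier of 23.9 kcal/mol in electronic energy above the reactant at its lowest located minimum at ωB97M-V/def2-TZVP//B3LYP-D3(BJ)/def2-SVP in the gas phase. The blind forecast of 27.0 kcal/mol for the barrier in electronic energy above the reactant at its lowest located minimum at ωB97M-V/def2-TZVP//B3LYP-D3(BJ)/def2-SVP in the gas phase lies 3.1 kcal/mol over the calculated value.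

What happens to that number in other kinds of energy? Adding the zero-point term gives a barrier of 22.4 kcal/mol in electronic energy with zero-point energy above the reactant at its lowest located minimum at ωB97M-V/def2-TZVP//B3LYP-D3(BJ)/def2-SVP in the gas phase. The thermal terms then give a barrier of 22.4 kcal/mol in enthalpy above the reactant at its lowest located minimum at ωB97M-V/def2-TZVP//B3LYP-D3(BJ)/def2-SVP in the gas phase. The free energy of activation is the gap in free energy between the saddle point and the reactant, the quantity that enters the rate of a step. Its value here is a barrier of 22.5 kcal/mol in free energy (harmonic, 1 atm) above the reactant at its lowest located minimum at ωB97M-V/def2-TZVP//B3LYP-D3(BJ)/def2-SVP in the gas phase. Going from electronic energy to free energy (harmonic, 1 atm) at B3LYP-D3(BJ)/def2-SVP in the gas phase lowers the barrier, counted from the reactant at its lowest located minimum, by 1.4 kcal/mol. Treating the low modes after Grimme yields a barrier of 22.4 kcal/mol in free energy (low modes after Grimme, 1 atm) above the reactant at its lowest located minimum at ωB97M-V/def2-TZVP//B3LYP-D3(BJ)/def2-SVP in the gas phase. A change of standard state yields a barrier of 22.5 kcal/mol in free energy (harmonic, 1 M) above the reactant at its lowest located minimum at ωB97M-V/def2-TZVP//B3LYP-D3(BJ)/def2-SVP in the gas phase. Both changes at once yield a barrier of 22.4 kcal/mol in free energy (low modes after Grimme, 1 M) above the reactant at its lowest located minimum at ωB97M-V/def2-TZVP//B3LYP-D3(BJ)/def2-SVP in the gas phase.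

What do other levels make of the same geometries? With the saddle point and the minima on both sides kept as optimised at B3LYP-D3(BJ)/def2-SVP, the barrier in electronic energy above the reactant at its lowest located minimum in the gas phase comes to 21.7 kcal/mol at B3LYP-D3(BJ)/def2-SVP, 21.8 kcal/mol at B3LYP-D3(BJ)/6-31G(d), 22.8 kcal/mol at PBE0-D3(BJ)/def2-TZVP, 27.3 kcal/mol at ωB97X-D/def2-SVP and 23.9 kcal/mol at ωB97M-V/def2-TZVP. Three of these can be set against the level of the geometry itself. With the functional kept, going from B3LYP-D3(BJ)/def2-SVP to B3LYP-D3(BJ)/6-31G(d)//B3LYP-D3(BJ)/def2-SVP, in electronic energy in the gas phase, moves the barrier, counted from the reactant at its lowest located minimum, by 0.1 kcal/mol, which counts as about the same. With another functional and basis set, going from B3LYP-D3(BJ)/def2-SVP to PBE0-D3(BJ)/def2-TZVP//B3LYP-D3(BJ)/def2-SVP, in electronic energy in the gas phase, raises the barrier, counted from the reactant at its lowest located minimum, by 1.1 kcal/mol. On the same basis set, going from B3LYP-D3(BJ)/def2-SVP to ωB97X-D/def2-SVP//B3LYP-D3(BJ)/def2-SVP, in electronic energy in the gas phase, raises the barrier, counted from the reactant at its lowest located minimum, by 5.6 kcal/mol.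

Where does the step lead?

The path ends with a reaction energy of 2.9 kcal/mol in electronic energy between the minima at the two ends of the path at ωB97M-V/def2-TZVP//B3LYP-D3(BJ)/def2-SVP in the gas phase.

The calculation also has a reaction energy of 2.0 kcal/mol in electronic energy between the minima at the two ends of the path at B3LYP-D3(BJ)/def2-SVP in the gas phase.

The step shows a reaction energy of 1.9 kcal/mol in electronic energy between the separate, relaxed molecules of the two sides at ωB97M-V/def2-TZVP//B3LYP-D3(BJ)/def2-SVP in the gas phase.

The blind forecast of 3.0 kcal/mol for the reaction energy in electronic energy between the separate, relaxed molecules of the two sides at ωB97M-V/def2-TZVP//B3LYP-D3(BJ)/def2-SVP in the gas phase lies 1.1 kcal/mol over the calculated value and counts as a hit.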